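Bonds to make and break in `CC(C)[C:8]([N:2]=[CH2:3])=[CH2:5].C[CH:7]=O>>CC(C)/[C:8](=[N:2]/[CH2:3][C:7](C)=O)[CH3:5]`: C5-H7 and C3-C7 form, C7-H7 breaks. Three other bonds change order. C3-N2 drops to a single bond. C8-N2 rises to a double bond. C5-C8 drops to a single bond.

Reading the left-hand molecule: C8 carries an isopropyl group and is bonded to N2, and the drawn double bonds are C5-C8 and C3-N2, with the single bond C8-N2 between them. Both C3 and C5 are methylene ends. The partner is acetaldehyde: C7 holds a methyl group, the oxygen and H7. So H7 goes from C7 to C5, while C7 itself becomes attached to C3. In the product C5 is a methyl carbon, N2 is bonded to both C3 and C8, and C3 carries the acetyl group. The carbon-oxygen double bond is drawn on both sides of the arrow.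

At the saddle point H7, C5, C8, N2, C3 and C7 form a ring of six atoms. That saddle point and the minima on both sides were optimised at B3LYP-D3(BJ)/def2-SVP. Every other level here is a single point on those geometries.

Open questions for later me: how high is the barrier of this step, how far does the number differ from level to level, and what does the dispersion term do to it? What follows is electronic energy at B3LYP-D3(BJ)/def2-SVP in the gas phase wherever nothing else is named, with each barrier counted from the separated molecules.

Shifts come before barriers in these notes, starting with the dispersion term: at B3LYP-D3(BJ)/def2-SVP, in electronic energy, the D3(BJ) dispersion term lowers the barrier, counted from the separated molecules, by 6.7 kcal/mol. Set against B3LYP-D3(BJ)/def2-SVP, M06-2X/def2-TZVP//B3LYP-D3(BJ)/def2-SVP raises the barrier, counted from the separated molecules, by 7.8 kcal/mol, both in electronic energy in the gas phase. For the remaining level, set against B3LYP-D3(BJ)/def2-SVP, ωB97M-V/def2-TZVP//B3LYP-D3(BJ)/def2-SVP raises the barrier, counted from the separated molecules, by 8.3 kcal/mol, both in electronic energy in the gas phase.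

Now the barriers themselves, in the same order of levels, with the geometry's own level at the head. This step has a barrier of 27.9 kcal/mol in electronic energy above the separated molecules at B3LYP-D3(BJ)/def2-SVP in the gas phase. Next comes a barrier of 34.7 kcal/mol in electronic energy above the separated molecules at B3LYP/def2-SVP//B3LYP-D3(BJ)/def2-SVP in the gas phase. The third entry in my notes is a barrier of 35.7 kcal/mol in electronic energy above the separated molecules at M06-2X/def2-TZVP//B3LYP-D3(BJ)/def2-SVP in the gas phase. The fourth entry is a barrier of 36.2 kcal/mol in electronic energy above the separated molecules at ωB97M-V/def2-TZVP//B3LYP-D3(BJ)/def2-SVP in the gas phase.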